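First thought on seeing the drawing: a chain of four carbons with two double bonds meets a carbon-carbon triple bond, and a ring can close, as in `COC/[CH:3]=[CH:4]/[CH:7]=[CH2:2].N#C[C:9]#[CH:6]>>COC[C@H:3]1[CH:4]=[CH:7][CH2:2][CH:6]=[C:9]1C#N`. As drawn, from left to right, this step is a Diels-Alder reaction with an alkyne as the dienophile. Partner A is `[CH2:2]=[CH:7]/[CH:4]=[CH:3]/COC`, which bears C2, C3, C4 and C7, and partner B is `[CH:6]#[C:9]C#N`, which bears C6 and C9.

C2 is the bare methylene end of the chain, and C3 is the end that carries the methoxymethyl group. C9 carries the cyano group, and C6 carries a hydrogen. C2-C6 and C3-C9 are the two new bonds, and the product holds a six-membered ring. C7-C4 rises to a double bond, while C2-C7 and C4-C3 each drop to a single bond and C6-C9 drops from a triple to a double bond.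

From these structures one would expect the methoxymethyl group to act as a weak donor through its alkyl carbon. The forecaster reasoned that the cyano group would be a strong acceptor and would polarize the alkyne. It reasoned that C6 should be the more electrophilic alkyne carbon and that C9 should be the more nucleophilic one. The forecaster argued that a linear alkyne would have to bend on the way to the ring. It thought that the cyano group would make up much of that cost. The forecaster expected a barrier somewhat above that of a strongly activated alkene.

The forecaster reasoned that C2 and C6 would be the more reactive ends and that C2-C6 should be the shorter partial bond. It argued that the substituent on C3 and the weaker electrophilicity of C9 should slow C3-C9. The forecaster judged that the transition state would be early because both forming bonds should remain beyond normal single-bond length and the alkyne should be only partly bent.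

Now to the computed structure. The optimised geometry has a C2-C6 distance of 2.05 Å at the transition state. The forecast of 2.12 Å for C2-C6 turned out 0.07 Å too long, which counts as a hit. Across the other pair of ring-closing carbons it has a C3-C9 distance of 2.72 Å. The forecast of 2.42 Å for C3-C9 turned out 0.30 Å too short. For comparison, the calculation has a C2-C6 distance of 1.50 Å at the product end of the path and a C3-C9 distance of 1.52 Å.

Distances alone give a chemist only part of the view. The charges are IAO charges and the bond orders are of Wiberg's kind, in the IAO basis, at B3LYP-D3(BJ)/def2-SVP. The two new bonds stand at C2-C6 with a bond order of 0.42 at the transition state and C3-C9 with a bond order of 0.15. Along the chain of partner A the calculation has C7-C4 with a bond order of 1.31, C2-C7 with a bond order of 1.48 and C4-C3 with a bond order of 1.61. The alkyne carbons of partner B show C6-C9 with a bond order of 2.35. C2-C6 has made 39% of its change in bond order, and C3-C9 has made 15% of its change in bond order. On average the two forming bonds stand at 27% of their change in bond order. The blind forecast that the transition state would be early holds: the saddle point is early.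

The saddle point has a single imaginary frequency of 403i cm-1. Of the stretching of the two forming bonds in the imaginary mode, C2-C6 makes up 85%. Along the path C3-C9 lags behind C2-C6. The path runs in one stage.

That leaves the energy, the figure a synthetic chemist turns to for any new step. Energies are given in electronic energy at ωB97M-V/def2-TZVP//B3LYP-D3(BJ)/def2-SVP in the gas phase and a barrier is counted from the separated molecules, unless something else is named. The frontier orbitals of the two partners come next. The gap from the HOMO of partner A to the LUMO of partner B at B3LYP-D3(BJ)/def2-SVP, 4.6 eV, is smaller than the gap from the HOMO of partner B to the LUMO of partner A at B3LYP-D3(BJ)/def2-SVP, 7.7 eV. The climb can then be split into the cost of bending the partners and the return from their contact. The 14.0 kcal/mol of electronic energy to distort partner A, the 10.8 kcal/mol of electronic energy to distort partner B and the electronic interaction energy of -15.5 kcal/mol between them add up to the barrier of 9.3 kcal/mol in electronic energy above the separated molecules at B3LYP-D3(BJ)/def2-SVP in the gas phase. Over the whole step the calculation gives a reaction energy of -68.1 kcal/mol in electronic energy between the separate, relaxed molecules of the two sides at ωB97M-V/def2-TZVP//B3LYP-D3(BJ)/def2-SVP in the gas phase. A change of medium is the next thing to try. Going from the gas phase to the SMD (solvation model based on density) continuum model of toluene at B3LYP-D3(BJ)/def2-SVP, in electronic energy, moves the barrier, counted from the separated molecules, by 0.0 kcal/mol: the two values count as about the same. Last comes the barrier itself. Level after level on the same structures (the saddle point and the minima on both sides, from B3LYP-D3(BJ)/def2-SVP), the barrier in electronic energy above the separated molecules in the gas phase reads 9.3 kcal/mol at B3LYP-D3(BJ)/def2-SVP, 17.1 kcal/mol at B3LYP/6-31G(d), 12.5 kcal/mol at M06-2X/6-31G(d), 13.7 kcal/mol at ωB97X-D/def2-SVP and 17.5 kcal/mol at ωB97M-V/def2-TZVP. The blind forecast of 22.0 kcal/mol for the barrier in electronic energy above the separated molecules at ωB97M-V/def2-TZVP//B3LYP-D3(BJ)/def2-SVP in the gas phase turned out 4.5 kcal/mol too high.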